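At the reactant end of the path there are two molecules, each with its drawn bonds intact: the azide `N#Cc1ccc(N=[N+]=[N-])cc1` and the alkene `C/C=C\CC#N`. The step as drawn, with labels on the reacting atoms, is `N#Cc1ccc([N:2]=[N+:4]=[N-:9])cc1.C/[CH:8]=[CH:7]\CC#N>>C[C@@H:8]1[N:2](c2ccc(C#N)cc2)[N:4]=[N:9][C@@H:7]1CC#N`. The step drawn here, read from left to right, is a 1,3-dipolar cycloaddition of an azide to an alkene.

In the azide, three nitrogens form a chain: N2, N4 and N9. N2 is bonded to an aromatic ring that carries a cyano group in the para position, N4 bears the formal positive charge and N9 the formal negative charge. The alkene has its double bond between C8 and C7. C8 carries a methyl group, and C7 carries a methylene group that ends in a second cyano group. The two substituents are drawn cis across the double bond.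

The product contains a five-membered ring of three nitrogens and two carbons. Two bonds form, N2-C8 and N9-C7. C8-C7 drops to a single bond, and so does N2-N4. Each of C7 and C8 then holds a hydrogen, its original substituent and two ring bonds. The product as drawn carries no formal charges, and both cyano groups and the aromatic ring stay as they are drawn on the left.

The path between these two ends can be followed through the distances across the two forming bonds. Here the level is B3LYP-D3(BJ)/def2-SVP in the gas phase, energies are told in electronic energy and a barrier is measured from the complex of the two partners, save where something else is named. Throughout, the bond orders are of Wiberg's kind, in the IAO basis. The pairs to watch are N2 with C8 and N9 with C7. Once 1% of the stretch of the path in which the bonds change lies behind, the electronic energy at B3LYP-D3(BJ)/def2-SVP in the gas phase has come to 10.2 kcal/mol above the complex of the two partners; N2-C8 measures 2.57 Å (bond order 0.05), N9-C7 measures 2.57 Å (0.05).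

Where does the transition state lie? The transition state lies at 44% of the stretch of the path in which the bonds change. The same two pairs, N2 with C8 and N9 with C7, now come back into view. Once 44% of the stretch of the path in which the bonds change lies behind, the electronic energy at B3LYP-D3(BJ)/def2-SVP in the gas phase has come to 20.3 kcal/mol above the complex of the two partners; N2-C8 measures 2.18 Å (bond order 0.31), N9-C7 measures 2.09 Å (0.39).

How high is the barrier? The calculation gives a 20.3 kcal/mol barrier above the complex of the two partners, in electronic energy at B3LYP-D3(BJ)/def2-SVP in the gas phase. The second level comes to a 25.0 kcal/mol barrier above the complex of the two partners, in electronic energy at ωB97M-V/def2-TZVP//B3LYP-D3(BJ)/def2-SVP in the gas phase.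

How far have the bond changes come at the transition state? Judged by how far the bond changes have come at the transition state, 36% on average (under 40% early, over 60% late), the transition state is early; the per cent of the stretch says where it lies on the way, which is another measure. Along the path the bonds change in one stage.

The point at 44% of the stretch of the path in which the bonds change is not the path's end: its energy stands 39.2 kcal/mol above the minimum at the product end of the path. The step as a whole comes out at a -18.9 kcal/mol reaction energy between the minima at the two ends of the path, in electronic energy at B3LYP-D3(BJ)/def2-SVP in the gas phase.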